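A: Take this reaction, `C[C@H:6]1[CH:8]=[C:5](F)[CH2:3][O:4][C:1]1=O>>C/[CH:6]=[CH:8]/[C:5](F)=[CH2:3].O=[C:1]=[O:4]`. Two bonds have to break, C6-C1 and C3-O4, and no bond forms.

B: Read me the ring as drawn. Which atoms are in it?

A: Six: C6, C8, C5, C3, O4 and C1. C1 is the carbonyl carbon of the ester group, O4 is its ring oxygen, C3 is a methylene carbon, C5 bears the fluorine and C6 bears the methyl group. The one double bond in the ring is C8-C5.

B: Cutting C6-C1 and C3-O4 leaves which fragments?

A: Two. One holds C1, O4 and the carbonyl oxygen, and that is carbon dioxide, `O=C=O`. The other is the chain of C6, C8, C5 and C3 with its methyl group and fluorine, and that is the diene `C=C(F)/C=C/C`.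

B: Each broken bond leaves an open valence at both of its ends. Where do those go?

A: Into the bonds that stay. C6-C8 rises to a double bond. C5-C3 rises to a double bond. C8-C5 drops to a single bond. O4-C1 rises to a double bond, and C1 ends with two double bonds to oxygen.

B: Does any hydrogen move?

A: None does. C3 keeps its two hydrogens, C6 and C8 keep one each, and the methyl group stays on C6.

B: And the stereocentre at C6?

A: It is gone in the diene, where C6 is a doubly bonded carbon. The double bond C6-C8 is drawn trans, with the methyl group opposite C5. The fluorine stays on C5, now on the double bond to the methylene end C3.

B: How high is the pass for all of that?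

A: Energies are electronic, at B3LYP-D3(BJ)/def2-SVP; the barrier is counted from the minimum at the reactant end of the path; each number in a solvent rests on single points at the gas-phase geometries and is set against the gas phase; 0.5 kcal/mol or less counts as about the same. The calculation gives this step a barrier of 40.9 kcal/mol in the gas phase.

B: Acetonitrile lowers the barrier by 2.2 kcal/mol in the conductor-like model and lowers it by 1.9 kcal/mol in SMD.

A: Toluene lowers the barrier by 1.2 kcal/mol in the conductor-like model and lowers it by 0.7 kcal/mol in SMD.

B: Of the two solvents in the conductor-like model, acetonitrile gives the lower barrier, by 1.0 kcal/mol.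

A: By charge is meant the IAO charge. The labelled atoms are the ring atoms C6, C8, C5, C3, O4 and C1 as drawn, and at them C6-C1 and C3-O4 break, C6-C8, C5-C3 and O4-C1 rise to double bonds, and C8-C5 drops to a single bond. At the transition state the labelled atoms bear about as much charge, signs aside, as at the reactant end of the path. Of every 100 steps computed alike whose labelled atoms bear about as much charge, signs aside, at the transition state, acetonitrile in the conductor-like model lowers the barrier in 48, leaves it about the same in 35 and raises it in 17: this step is one of the 48 with the lower barrier; in SMD acetonitrile lowers this step's barrier.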